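Faced with `C=C/[CH:4]=[N+:6](\C)[CH2-:2].C/[CH:7]=[CH:9]\CC#N>>C=C[C@H:4]1[N:6](C)[CH2:2][C@@H:9](CC#N)[C@H:7]1C`, the forecaster thought first of the nitrogen N6 standing between the carbanion-like end C2 and the iminium-like carbon C4. The step drawn here, read from left to right, is a 1,3-dipolar cycloaddition of an azomethine ylide to an alkene. Partner A is `C=C/[CH:4]=[N+:6](/[CH2-:2])C`, which bears C2, C4 and N6, and partner B is `C/[CH:7]=[CH:9]\CC#N`, which bears C7 and C9.

In partner A a methyl group sits on N6 and a vinyl group on C4. In partner B, C7 carries a methyl group and C9 a cyanomethyl group, cis across the double bond, and one saturated carbon stands between the cyano group and that double bond. C4-C7 and C2-C9 form, closing a five-membered ring of C2, N6, C4, C7 and C9. The C7-C9 double bond drops to a single bond, as does the C4-N6 double bond.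

The forecaster reasoned that the saturated carbon would leave the alkene unactivated. With the ylide's reactivity resting on a high-lying occupied orbital, the orbital gap should be wide. The vinyl group on C4 would add stabilization that would have to be given up, so the barrier should carry both costs. The forecaster reasoned that the bare methylene end C2 would hold the ylide's charge and orbital coefficient, so C2-C9 should be the shorter bond at the transition state. The vinyl group on C4 should hold that end back, so C4-C7 should be the longer of the two. With both bonds still stretched and the ring closure releasing energy, the transition state should be early.

Now the geometry. The optimised saddle point has C4-C7 measuring 2.43 Å at the transition state. The forecast of 2.42 Å for C4-C7 was 0.01 Å too short, which counts as a hit. For the other new bond, the structure shows C2-C9 measuring 2.34 Å. The forecast of 2.22 Å for C2-C9 was 0.12 Å too short, which counts as a hit. The finished ring has C4-C7 measuring 1.55 Å at the product end of the path and C2-C9 measuring 1.54 Å.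

Energy comes next. Unless something else is named, an energy here is an electronic energy at PBE0-D3(BJ)/def2-TZVP on geometries from B3LYP-D3(BJ)/def2-SVP in the gas phase and a barrier is counted from the separated molecules. For the whole step, the calculation gives a reaction energy of -65.3 kcal/mol between the separate, relaxed molecules of the two sides, in electronic energy at PBE0-D3(BJ)/def2-TZVP//B3LYP-D3(BJ)/def2-SVP in the gas phase. Then there is the price of bending the two molecules into shape: the electronic distortion energy of partner A at B3LYP-D3(BJ)/def2-SVP in the gas phase, 8.1 kcal/mol, and that of partner B, 8.6 kcal/mol, are about the same. Against that cost stands an electronic interaction energy of -20.8 kcal/mol between the two distorted partners at the transition state at B3LYP-D3(BJ)/def2-SVP in the gas phase. One count of the climb is a 5.5 kcal/mol barrier above the complex of the two partners, in electronic energy at PBE0-D3(BJ)/def2-TZVP//B3LYP-D3(BJ)/def2-SVP in the gas phase. The other count is a -1.8 kcal/mol barrier above the separated molecules, in electronic energy at PBE0-D3(BJ)/def2-TZVP//B3LYP-D3(BJ)/def2-SVP in the gas phase. The blind forecast of 17.0 kcal/mol for the barrier in electronic energy above the separated molecules at PBE0-D3(BJ)/def2-TZVP//B3LYP-D3(BJ)/def2-SVP in the gas phase was 18.8 kcal/mol too high. The minus sign means that the saddle point lies below the separated molecules, which first bind to a complex 7.3 kcal/mol below them.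

The bonding itself remains. By bond order is meant the Wiberg bond order in the IAO basis, by charge the IAO charge, at B3LYP-D3(BJ)/def2-SVP. The two new bonds stand as C4-C7 with a bond order of 0.26 at the transition state and C2-C9 with a bond order of 0.32. Inside the partners, the calculation has C4-N6 with a bond order of 1.26, C7-C9 with a bond order of 1.57 and N6-C2 with a bond order of 1.31. C4-C7 has made 26% of its change in bond order, while C2-C9 has made 30% of its change in bond order. The two forming bonds have made 28% of their change in bond order on average. The computed structure also carries a synchronicity of 0.93 at the transition state. At the transition state, C2-C9 and C4-C7 are about equally far along. The path runs in one stage. On where the saddle point sits along that path: the blind forecast that the transition state would be early holds: the transition state is early.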